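`C=C([N:6]=[CH2:5])[NH:4]N`

A: Start with the bonds. N4-H4 breaks and N6-H4 forms: one hydrogen passes from the hydrazine nitrogen N4 to the imine nitrogen N6. The reactant is `C=C([N:6]=[CH2:5])[NH:4]N`.

B: And the product?

A: `C=C([NH:6][CH2-:5])[N:4]=[NH2+]`. N4 and N6 both sit on the same carbon, the one that also carries the terminal methylene group. As drawn, C5-N6 drops to a single bond, the N-N bond rises to a double bond, C5 ends with a formal negative charge, and the nitrogen attached to N4 ends with a formal positive charge.

B: So a neutral molecule turns into one drawn with separated charges. Where do the geometries come from?

A: The saddle point and the two minima beside it were optimised at B3LYP-D3(BJ)/def2-SVP in the gas phase. Every other level is a single point on those structures.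

B: Then the open questions are plain. How high is the barrier at the geometry's own level? What do the other two levels give for it? How do the reaction energies come out? Before any value, state the convention.

A: Here barriers are counted from the minimum at the reactant end of the path; unless something else is named they are given in electronic energy, in the gas phase, at B3LYP-D3(BJ)/def2-SVP. For the hydrogen transfer the calculation finds a barrier in electronic energy above the minimum at the reactant end of the path at B3LYP-D3(BJ)/def2-SVP in the gas phase that comes to 44.8 kcal/mol.

B: Next level, same structures.

A: The single points yield a barrier in electronic energy above the minimum at the reactant end of the path at M06-2X/def2-TZVP//B3LYP-D3(BJ)/def2-SVP in the gas phase that comes to 50.3 kcal/mol.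

B: And the third?

A: There the step has a barrier in electronic energy above the minimum at the reactant end of the path at ωB97M-V/def2-TZVP//B3LYP-D3(BJ)/def2-SVP in the gas phase that comes to 51.2 kcal/mol.

B: Now the reaction energies, in the same order.

A: From `C=NC(=C)NN` to `C=C(N=[NH2+])N[CH2-]` the optimised minima give a reaction energy in electronic energy between the minima at the two ends of the path at B3LYP-D3(BJ)/def2-SVP in the gas phase that comes to 30.5 kcal/mol. The second level returns a reaction energy in electronic energy between the minima at the two ends of the path at M06-2X/def2-TZVP//B3LYP-D3(BJ)/def2-SVP in the gas phase that comes to 36.1 kcal/mol. The third comes with a reaction energy in electronic energy between the minima at the two ends of the path at ωB97M-V/def2-TZVP//B3LYP-D3(BJ)/def2-SVP in the gas phase that comes to 38.4 kcal/mol.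

B: What remains is each shift of the barrier against the geometry's own level.

A: Taking the levels as before, in electronic energy in the gas phase, the change from B3LYP-D3(BJ)/def2-SVP to M06-2X/def2-TZVP//B3LYP-D3(BJ)/def2-SVP raises the barrier, counted from the minimum at the reactant end of the path, by 5.4 kcal/mol.

B: And the other one?

A: For that one, in electronic energy in the gas phase, the change from B3LYP-D3(BJ)/def2-SVP to ωB97M-V/def2-TZVP//B3LYP-D3(BJ)/def2-SVP raises the barrier, counted from the minimum at the reactant end of the path, by 6.3 kcal/mol.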